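`Cl[C:7]([CH:1]=[CH2:4])=[CH2:3].COC(=O)[C:5](Cl)=[CH2:2]>>COC(=O)[C@@:5]1(Cl)[CH2:3][C:7](Cl)=[CH:1][CH2:4][CH2:2]1`

`Cl[C:7]([CH:1]=[CH2:4])=[CH2:3].COC(=O)[C:5](F)=[CH2:2]>>COC(=O)[C@@:5]1(F)[CH2:3][C:7](Cl)=[CH:1][CH2:4][CH2:2]1`

Each of the two reactions drawn here, read from left to right, is a Diels-Alder reaction.

The single change between the two structures is the halogen on C5 of the dienophile: chlorine in the chloro member, fluorine in the fluoro member. The diene is the same molecule in both members, `[CH2:4]=[CH:1][C:7](=[CH2:3])Cl`, a four-carbon chain running C3, C7, C1, C4, with the double bonds C7-C3 and C4-C1 and a chlorine atom on C7. The dienophile is a methyl acrylate, `[CH2:2]=[C:5](Cl)C(=O)OC` in the chloro member and `[CH2:2]=[C:5](F)C(=O)OC` in the fluoro member. Its double bond is C2-C5; C2 is a bare methylene end, and C5 carries the methyl ester group beside the halogen. In both members two new bonds form, C4-C2 and C3-C5, and no bond breaks. C7-C3, C4-C1 and C2-C5 each drop to a single bond, and C1-C7 rises to a double bond. The varied halogen stands on C5, a reacting atom and one end of the new bond C3-C5. The chlorine on C7 stands next to C3, on a carbon that forms neither new bond. The products are the cyclohexenes `COC(=O)[C@:5]1(Cl)[CH2:2][CH2:4][CH:1]=[C:7](Cl)[CH2:3]1` for the chloro member and `COC(=O)[C@:5]1(F)[CH2:2][CH2:4][CH:1]=[C:7](Cl)[CH2:3]1` for the fluoro member, each a ring of six carbons with the ester group and the varied halogen on C5.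

For either member a barrier is the height above the separated molecules; each structure is the one optimised at B3LYP-D3(BJ)/def2-SVP, whatever the level of its energy; a gap is called only where it is larger than 1.0 kcal/mol; the numbers compared are electronic energies in the gas phase.

At B3LYP-D3(BJ)/def2-SVP the calculation gives 9.8 kcal/mol for the chloro member and 11.5 kcal/mol for the fluoro member: the two lie 1.7 kcal/mol apart, and the chloro member has the lower barrier.

At B3LYP-D3(BJ)/def2-TZVP one finds a barrier of 14.4 kcal/mol for the chloro member and of 16.1 kcal/mol for the fluoro member: the chloro member has the lower one, by 1.7 kcal/mol.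

The chloro member's barrier moves by +4.6 kcal/mol from B3LYP-D3(BJ)/def2-SVP to B3LYP-D3(BJ)/def2-TZVP, the fluoro member's by +4.6 kcal/mol: taken as the fluoro member's barrier less the chloro member's, the gap is +1.7 kcal/mol before the change and after, no move to the tenth.

Over 3,505 counted pairs, made of 3,749 reactions of this class, 4.1 kcal/mol is the median size of a barrier's move and 0.3 kcal/mol that of a gap's; eight of ten gaps move by 0.7 kcal/mol or less; counted over the 2,051 pairs whose gap is called at B3LYP-D3(BJ)/def2-SVP: the same order at B3LYP-D3(BJ)/def2-TZVP in 1,809, the other order in 2, too close to call in 240; this pair is among those counted.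

Turning to a further pair of the class, take the gap at B3LYP-D3(BJ)/def2-SVP as the estimate of the gap at B3LYP-D3(BJ)/def2-TZVP, usually to within 0.7 kcal/mol; a barrier by itself moves by 4.1 kcal/mol in the median, at least twice as far as a gap (0.3 kcal/mol); how true either level is lies outside these numbers.

For this pair the gap's move is 0.0 kcal/mol: within the 0.7 kcal/mol of eight in ten; the order of the two holds, with the chloro member the lower at B3LYP-D3(BJ)/def2-SVP as at B3LYP-D3(BJ)/def2-TZVP.

How often such an estimate holds was counted on some computed cases of the class; for further cases it may hold less often.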